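The forecaster pictured the step as a shift of the acetyl group from carbon to the neighbouring nitrogen. The drawn structures show the frame for this. In the reactant `C[C:8](=O)[CH:3](C)[N:4]=[O:7]` the carbonyl carbon C8 is bonded to C3, and C3 carries a methyl group and the nitroso nitrogen N4. In `C[C:8](=O)/[N+:4]([O-:7])=[CH:3]/C` C8 is attached to N4. C8-N4 forms and C3-C8 breaks. The bond C3-N4, drawn single in the reactant, rises to a double bond, and N4-O7 drops to a single bond with a formal positive charge on N4 and a formal negative charge on O7. The hydrogen on C3 stays on C3. C8, C3 and N4 make up a ring of three atoms at the transition state.

The forecaster reasoned that C8 would have to bridge C3 and N4 with only one bonding pair to share between them. It reasoned that a neutral, closed-shell molecule would offer no cationic or anionic push for such a move, so the barrier was expected to be costly. Two features were thought to ease the passage. The forecaster argued that the carbonyl group could take up some electron density in the bridged arrangement. It reasoned that the lone pair on nitrogen could begin to bond to the carbonyl carbon as the carbon-carbon bond stretched. On geometry, the forecaster held that the two partial bonds should be of like length, with the breaking bond expected to be the slightly longer of the two. The transition state was expected to be central, with the bridging carbon roughly midway between its two termini.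

The calculation locates a saddle point with a single imaginary frequency of 471i cm-1, and the path has a single stage. Its geometry has C8-N4 at 1.80 Å and C3-C8 at 1.95 Å at the transition state. For reference, the calculation gives C3-C8 at 1.55 Å at the reactant end of the path and C8-N4 at 1.52 Å at the product end of the path. For the electronic side, the charges are IAO charges and the bond orders are of Wiberg's kind, in the IAO basis, at B3LYP-D3(BJ)/def2-SVP. The calculation gives a bond order of 0.44 for C8-N4 at the transition state and a bond order of 0.41 for C3-C8. In terms of progress, the two forming and breaking bonds have made 54% of their change in bond order on average. The charge on the migrating carbon is given as 0.39 e on C8 at the reactant end of the path and 0.40 e on C8 at the transition state.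

The question of height remains, and what follows is electronic energy at ωB97M-V/def2-TZVP on geometries from B3LYP-D3(BJ)/def2-SVP in the gas phase wherever nothing else is named, with each barrier counted from the minimum at the reactant end of the path. The calculation gives a barrier of 33.6 kcal/mol in electronic energy above the minimum at the reactant end of the path at ωB97M-V/def2-TZVP//B3LYP-D3(BJ)/def2-SVP in the gas phase. Across the step it gives a reaction energy of -1.0 kcal/mol in electronic energy between the minima at the two ends of the path at ωB97M-V/def2-TZVP//B3LYP-D3(BJ)/def2-SVP in the gas phase.

The guesses can now be taken one at a time. On the forming bond, the blind forecast of 1.90 Å for C8-N4 at the transition state came out 0.10 Å too long, which counts as a hit. On the breaking bond, the forecast of 2.00 Å for C3-C8 came out 0.05 Å too long, which counts as a hit. On the place of the saddle point along the path, the blind forecast that the transition state would be central holds: this is a central transition state. On the height, the blind forecast of 38.0 kcal/mol for the barrier in electronic energy above the minimum at the reactant end of the path at ωB97M-V/def2-TZVP//B3LYP-D3(BJ)/def2-SVP in the gas phase came out 4.4 kcal/mol too high.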